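Which bonds have to be made and broken in `C1CC1[C:6](=[CH2:2])/[CH:1]=[CH:3]\[CH3:9]>>C1CC1/[C:6]([CH3:2])=[CH:1]/[CH:3]=[CH2:9]`? H9-C2 has to form and H9-C9 has to break, and those are the only two bonds that appear or vanish. As drawn, from left to right, this step is a [1,5]-sigmatropic hydrogen shift.

Now look at what you start from. The reactant `[CH2:2]=[C:6](/[CH:1]=[CH:3]\[CH3:9])C1CC1` is a conjugated diene with a methyl group on one end. Read along the chain: C2 is a terminal methylene, double-bonded to C6; C6 is joined by a single bond to C1; C1 is double-bonded to C3; C3 carries C9, and C9 is the methyl carbon that holds H9 and two other hydrogens. What else sits on the chain? C6 bears a cyclopropyl group, a three-membered ring whose carbons carry no labels, and none of its bonds stands among those that change. C1 and C3 each bear one hydrogen. The double bond between C1 and C3 is drawn cis, with C6 and C9 on the same side of it.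

Where does H9 end up? On C2, at the other end of the five-carbon chain. And the double bonds? C9-C3 rises to a double bond, C3-C1 drops to a single bond, C1-C6 rises to a double bond, and C6-C2 drops to a single bond. In the product `[CH2:9]=[CH:3]/[CH:1]=[C:6](\[CH3:2])C1CC1`, C9 is a terminal methylene and C2 is a methyl group, and C6 holds that methyl group and the cyclopropyl group on its new double bond to C1.

Geometries from B3LYP-D3(BJ)/def2-SVP; on them electronic energies in the gas phase, barriers from the reactant at its lowest located minimum. 32.8 kcal/mol at B3LYP/def2-SVP, 32.5 kcal/mol at B3LYP-D3(BJ)/def2-SVP: this step's barrier moves by -0.3 kcal/mol between the two. Of its class 502 steps are computed alike: for them that move has a median of -1.2 kcal/mol, and eight of ten lie between -2.9 kcal/mol and +0.6 kcal/mol: this step lies inside that span. For a next step of this class computed alike: add the class's median to the barrier at B3LYP/def2-SVP and allow for 1.8 kcal/mol: so near the sum came to the barrier at B3LYP-D3(BJ)/def2-SVP in eight of ten or more of these steps. On this step itself 32.8 kcal/mol with the median added gives 31.6 kcal/mol, 0.9 kcal/mol from the 32.5 kcal/mol at B3LYP-D3(BJ)/def2-SVP: within that allowance.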